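Look at the groups around the reacting atoms in this reaction as drawn: `C[C:5]1=[CH:7][CH:2]=[CH:9][C@:8]1(C)[CH:3]=O>>C[C:5]1=[C:8](C)[C@@H:9]([CH:3]=O)[CH:2]=[CH:7]1`. As drawn, from left to right, this step is a [1,5]-sigmatropic shift of an acyl group around a cyclopentadiene ring.

Where does the reactant carry its substituents? The molecule is a cyclopentadiene, a five-membered carbon ring with the atoms C5, C7, C2, C9 and C8 in that order around it. C8 is the one saturated ring carbon, and it bears a methyl group and the formyl group, whose carbon is C3. You can count four carbon neighbours on C8: C5, C9, the methyl carbon and C3. On one side of C8 stands C5, which bears the second methyl group and is doubly bonded to C7. On the other side stands C9, which bears one hydrogen and is doubly bonded to C2. C2 and C7 bear one hydrogen each.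

What has to change? Start with the formyl carbon. C3-C8 breaks and C3-C9 forms, and the formyl group passes from C8 to C9, the ring atom directly bonded to C8. What does C3 keep? Its hydrogen and its oxygen, as drawn on each side. Now the ring. C8-C5 rises to a double bond, and C7-C5 drops to a single bond. C2-C7 rises to a double bond, and C9-C2 drops to a single bond.

What is new in the product? The saturated ring carbon is C9, with its hydrogen and the formyl group, and the two methyl groups sit on the doubly bonded neighbours C5 and C8.

Counted from the reactant at its lowest located minimum: electronic energies, gas phase, geometries from B3LYP-D3(BJ)/def2-SVP throughout. The barrier of this step: 14.7 kcal/mol at B3LYP-D3(BJ)/def2-SVP; 14.6 kcal/mol at B3LYP-D3(BJ)/def2-TZVP; the move, -0.1 kcal/mol. In its class, 136 steps computed alike, the same change comes to +0.3 kcal/mol in the median and to between -0.4 kcal/mol and +0.8 kcal/mol in eight of ten: this step lies inside that span. A small median move, +0.3 kcal/mol: what counts on a next step of this class computed alike is the allowance, 0.7 kcal/mol around the barrier at B3LYP-D3(BJ)/def2-SVP with the median added: it held in eight of ten or more of these steps. On this step itself 14.7 kcal/mol with the median added gives 15.0 kcal/mol, 0.4 kcal/mol from the 14.6 kcal/mol at B3LYP-D3(BJ)/def2-TZVP: within that allowance; with nothing added the two barriers lie 0.1 kcal/mol apart; this step is itself among the 136 steps counted.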